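`C[S@:9](=[O:6])[C:1]1(c2ccco2)CCCC[CH2:3]1>>C[S:9][OH:6].c1coc([C:1]2=[CH:3]CCCC2)c1`

`C[S@:9](=[O:6])[C:1]1(C2CC2)CCCC[CH2:3]1>>C[S:9][OH:6].C1CC[CH:3]=[C:1](C2CC2)C1`

Taken from left to right as drawn, each of the two reactions is a sulfoxide syn elimination.

One group is all that separates the two structures: the 2-furyl member carries a 2-furyl ring where the cyclopropyl member carries a cyclopropyl ring. On the left-hand side of each reaction stands a single molecule, built on a saturated six-membered carbon ring. One ring carbon, C1, holds the changed group and also the sulfur S9, which bears a methyl group and the oxygen O6. C3 is the ring neighbour of C1 and holds the hydrogen H3. On the right-hand side of each reaction stand two molecules. One is the same sulfur compound in both reactions: a methyl group on S9, S9 on O6, and O6 on H3. The other is a cyclohexene with its double bond between C1 and C3. In both reactions H3-O6 is the new bond, H3-C3 breaks, C1-S9 breaks, S9-O6 drops to a single bond, and C3-C1 rises to a double bond. The changed group sits directly on C1 on both sides: on the left on the carbon bound to S9, on the right on one end of the double bond in the ring product.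

What is compared throughout is the electronic reaction energy at B3LYP-D3(BJ)/def2-SVP; in the solvent model no structure is relaxed again: reactants and products stand as optimised in the gas phase; one definition serves both members: right-hand side less left-hand side, taken between the separate, relaxed molecules of the two sides; a difference of 1.0 kcal/mol or less is too close to call; above that, the lower reaction energy is the more negative or less positive one.

In the gas phase, 9.8 kcal/mol is computed as the reaction energy of the 2-furyl member, 10.1 kcal/mol as that of the cyclopropyl member; the two differ by 0.3 kcal/mol: too close to call.

The 2-furyl member has a reaction energy of 9.9 kcal/mol in a conductor-like polarizable continuum model of acetonitrile, the cyclopropyl member one of 11.1 kcal/mol, so that the 2-furyl member lies 1.2 kcal/mol lower.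

Subtracting the 2-furyl member's reaction energy from the cyclopropyl member's gives the energy of a formal exchange: the cyclopropyl member's reaction forwards, the 2-furyl member's backwards.

Putting the conductor-like model of acetonitrile in place of the gas phase shifts the 2-furyl member's reaction energy by +0.1 kcal/mol and the cyclopropyl member's by +1.0 kcal/mol; the difference reads +0.3 kcal/mol in the gas phase and +1.2 kcal/mol in the conductor-like model of acetonitrile and so changes by 0.9 kcal/mol.

For 80 counted pairs from 76 reactions of the class, this change of medium shifts a reaction energy by 0.8 kcal/mol and the difference within a pair by 0.9 kcal/mol, median sizes; in eight pairs out of ten the difference changes by at most 1.9 kcal/mol; for the 46 pairs that can be ranked in the gas phase, the ranking in the conductor-like model of acetonitrile is the same in 37, reversed in none and too close to call in 9; this pair was itself counted for the class.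

Given a further pair from this class, estimate the difference in the conductor-like model of acetonitrile by the one in the gas phase; eight times out of ten the two lie within 1.9 kcal/mol; the ranking is kept in 37 of 46 ranked pairs; single reaction energies are shifted no more than differences in this class: 0.8 kcal/mol against 0.9 kcal/mol in the median; the accuracy of the continuum model is not what these counts test.

Held against that rule, this pair's difference changes by 0.9 kcal/mol, within the rule's 1.9 kcal/mol; no ranking can be given in the gas phase; in the conductor-like model of acetonitrile the 2-furyl member is the lower.

How often such an estimate holds was counted on some computed cases of the class; for further cases it may hold less often.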